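`C[C:8]#[N+:1][CH2-:5].O=C1OC[CH:7]=[CH:9]1>>C[C:8]1=[N:1][CH2:5][C@@H:7]2COC(=O)[C@H:9]12` is the methyl member, `[CH:8]#[N+:1][CH2-:5].O=C1OC[CH:7]=[CH:9]1>>O=C1OC[C@H:7]2[CH2:5][N:1]=[CH:8][C@@H:9]12` the hydrogen member.

The pair shown is made of two reactions of a single class: each time, from left to right as drawn, a 1,3-dipolar cycloaddition of a nitrile ylide to an alkene.

Same in both: the alkene on the left-hand side, a five-membered ring made of a ring oxygen, a carbonyl carbon, a ring methylene and two alkene carbons. Its double bond is C9-C7, with C9 attached to the carbonyl carbon and C7 to the ring methylene. The other molecule on the left-hand side is the nitrile ylide, a chain C8, N1, C5: a triple bond joins C8 and N1, a single bond joins N1 and C5, N1 carries a formal plus charge, and C5, a methylene end, a formal minus charge. The right-hand side is one molecule. C8-C9 forms and C5-C7 forms. C9-C7 drops to a single bond, the carbon-nitrogen triple bond is a double bond on the right-hand side, and both formal charges are gone. C8, N1, C5, C7 and C9 make up a new ring, fused to the old one at C9-C7. The one group changed: the methyl member has a methyl group on C8 where the hydrogen member has a hydrogen. On both sides of each reaction that group sits on C8, directly on an atom whose bonds change.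

A difference of 1.0 kcal/mol or less is too close to call; above that, the lower reaction energy is the more negative or less positive one; for both members the reaction energy is taken between the separate, relaxed molecules of the two sides, right-hand side less left-hand side; neither kind of energy has structures of its own: structures and harmonic frequencies are those of B3LYP-D3(BJ)/def2-SVP; what is compared throughout is the reaction energy at B3LYP-D3(BJ)/def2-SVP in the gas phase; each free energy is that of ideal gases at 1 atm and 298.15 K; two molecules end as one in both reactions: translation and rotation are given up for vibration, a loss of entropy that the free energy counts and the electronic energy does not.

Taken in electronic energy, the reaction energy is -70.3 kcal/mol in the methyl member's case and -67.4 kcal/mol in the hydrogen member's: a difference of 2.9 kcal/mol, and the methyl member lies lower.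

In free energy the methyl member shows a reaction energy of -51.0 kcal/mol, the hydrogen member one of -48.4 kcal/mol: a difference of 2.6 kcal/mol, and the methyl member lies lower.

Run the hydrogen member's reaction forwards and the methyl member's backwards, on paper: the energy of that exchange is the hydrogen member's reaction energy less the methyl member's.

The methyl member's reaction energy shifts by +19.3 kcal/mol between electronic energy and free energy; the hydrogen member's shifts by +19.0 kcal/mol; that takes the difference from +2.9 kcal/mol to +2.6 kcal/mol: a change of 0.3 kcal/mol.

From 315 reactions of this class 328 pairs were formed and counted: the median shift of a reaction energy is 19.5 kcal/mol in size, the median change of a difference 0.5 kcal/mol; eight in ten differences change by 0.9 kcal/mol or less; ranking is possible in electronic energy for 225 pairs: in free energy the ranking comes out the same in 198, opposite in none, too close to call in 27; this pair was itself counted for the class.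

If a further pair from the class is to be judged, the difference in electronic energy serves as the estimate in free energy, to within 0.9 kcal/mol eight times out of ten; the lower member stays the lower in 198 of 225 pairs that can be ranked; single reaction energies are shifted at least twice as much, 19.5 kcal/mol against 0.5 kcal/mol in the median; agreement between the two settings is counted; the accuracy of the harmonic treatment is a separate matter.

In this pair the difference changes by 0.3 kcal/mol, within the rule's 0.9 kcal/mol; and the methyl member keeps the lower reaction energy from electronic energy to free energy.

How often such an estimate holds was counted on some computed cases of the class; for further cases it may hold less often.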